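`C[C:8]#[N+:4][CH-:1]/[C:7](C)=[N:3]/c1ccoc1`

How near must N3 get to C8 at the top of the barrier in this step: `C[C:8]#[N+:4][CH-:1]/[C:7](C)=[N:3]/c1ccoc1>>C[c:8]1[n:4][cH:1][c:7](C)[n:3]1-c1ccoc1`? The step drawn here, read from left to right, is a ring closure of a C-imidoyl nitrile ylide to an imidazole.

I read the left side atom by atom. C8 carries a methyl group and is triply bonded to N4. N4, formally positive, is joined to C1, a formally negative carbon with one hydrogen. C1 is joined to C7, which carries the second methyl group and a double bond to N3. N3 carries the furan ring. That makes an open chain of five atoms: C8, N4, C1, C7, N3. A bond between its two ends closes a five-membered ring. One bond forms, C8-N3. Nothing has to break. I draw the ring with localised bonds: C8-N4 double, C1-C7 double, C7-N3 single. So C7-N3 drops to a single bond and C1-C7 rises to a double bond.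

Three things are open. Where on the path does the saddle point lie? How far has C8-N3 come there? What has happened along the chain?

I take the saddle point now. The saddle point is early. The optimised structure has C8-N3 at 2.64 Å at the transition state, against C8-N3 at 1.39 Å at the product end of the path. I fix my terms for bonds and charges: the charges are IAO charges and the bond orders are of Wiberg's kind, in the IAO basis, at B3LYP-D3(BJ)/def2-SVP. The new bond stands at a C8-N3 bond order of 0.16 at the transition state, and C8-N3 has covered 7% of the way to its product bond order. Now the chain. I find a C1-C7 bond order of 1.18, a C7-N3 bond order of 1.61 and a C8-N4 bond order of 2.11.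

Does charge move on the two atoms that close the ring? For N3 I note a charge of -0.33 e on N3 at the reactant end of the path, then a charge of -0.33 e on N3 at the transition state. For C8 I note a charge of 0.05 e on C8 at the reactant end of the path, then a charge of 0.10 e on C8 at the transition state.

How high is the climb to this point? I settle the convention: barriers are counted from the minimum at the reactant end of the path; unless something else is named they are given in free energy (low modes after Grimme, 1 M), in the gas phase, at B3LYP-D3(BJ)/def2-TZVP//B3LYP-D3(BJ)/def2-SVP. In the calculation, the barrier in free energy (low modes after Grimme, 1 M) above the minimum at the reactant end of the path in the gas phase, always with the saddle point and the minima on both sides as optimised at B3LYP-D3(BJ)/def2-SVP, comes to 1.8 kcal/mol at B3LYP-D3(BJ)/def2-SVP, 1.6 kcal/mol at B3LYP-D3(BJ)/6-31G(d), 2.8 kcal/mol at M06-2X/def2-TZVP, 1.8 kcal/mol at PBE0-D3(BJ)/def2-SVP and 2.2 kcal/mol at B3LYP-D3(BJ)/def2-TZVP. Does a continuum medium change this? Going from the gas phase to the SMD (solvation model based on density) continuum model of acetonitrile at B3LYP-D3(BJ)/def2-SVP, in electronic energy, moves the barrier, counted from the minimum at the reactant end of the path, by 1.0 kcal/mol, which counts as about the same.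

Where does the step end? The ring closes with a reaction energy of -50.7 kcal/mol in free energy (low modes after Grimme, 1 M) between the minima at the two ends of the path at B3LYP-D3(BJ)/def2-TZVP//B3LYP-D3(BJ)/def2-SVP in the gas phase. For steps of this kind the more reliable ωB97M-V/def2-TZVP puts the reaction energy about 10 kcal/mol lower than B3LYP-D3(BJ)/def2-TZVP does, which would make it about -61 kcal/mol in free energy for this step.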